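`CCC[NH2+:1][BH3-:7].COC[CH:4]=[O:6]`

A propyl group sits on N1 and a methoxymethyl group on C4 in the reaction `CCC[NH2+:1][BH3-:7].COC[CH:4]=[O:6]>>CCC[NH:1][BH2:7].COC[CH2:4][OH:6]`. The step drawn here, read from left to right, is a transfer of two hydrogens from an amine borane to a carbonyl group. Two molecules stand on the left. One is propylamine borane, in which N1 bears a formal positive charge and two hydrogens, H1 among them, and is bonded to B7, which bears a formal negative charge and three hydrogens, H7 among them. The other is methoxyacetaldehyde, whose carbonyl carbon C4 carries one hydrogen and is double-bonded to the oxygen O6. Two molecules stand on the right as well. One is an aminoborane with no formal charges, in which N1 bears one hydrogen and B7 bears two. The other is an alcohol, in which C4 carries two hydrogens, the former H7 among them, and the hydroxyl oxygen O6 carries the former H1. H7 passes from B7 to C4: B7-H7 breaks and the new bond H7-C4 forms. H1 passes from N1 to O6: H1-N1 breaks and the new bond H1-O6 forms. C4-O6 drops to a single bond. The energies are electronic, in the gas phase; each reaction energy is taken between the separate, relaxed molecules of the two sides; one set of geometries, optimised at B3LYP-D3(BJ)/def2-SVP, serves both levels. At M06-2X/def2-TZVP this step's reaction energy is -28.0 kcal/mol; at ωB97M-V/def2-TZVP it is -25.7 kcal/mol; that is a shift of +2.3 kcal/mol. Within the class, over 296 counted steps, the median shift is +2.3 kcal/mol, with eight of ten between +2.0 kcal/mol and +2.7 kcal/mol; this step, one of those counted, lies inside that span. Given a further step of the class, the class's rule gives its reaction energy at ωB97M-V/def2-TZVP as the one at M06-2X/def2-TZVP plus 2.3 kcal/mol, usually to within 0.4 kcal/mol (how far the span above reaches from its median); that margin is on the change of level alone. Worked on this step, -28.0 kcal/mol plus 2.3 kcal/mol makes -25.7 kcal/mol: the value at ωB97M-V/def2-TZVP, to the tenth.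

How often such an estimate holds was counted on some computed cases of the class; for further cases it may hold less often.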